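Notes to self on a fork. Both paths start from the same two molecules, `CC/[C:8](C)=[S+:1]/[O-:2]` and `c1coc([C:3]#[CH:7])n1`, and the only thing that differs is which alkyne carbon goes to which end of the sulfur compound.

Reading the structures: C8 carries a methyl and an ethyl group and is double-bonded to S1. S1 is bonded to O2, and the drawing puts the positive charge on S1 and the negative charge on O2. The alkyne has two distinct carbons. C3 carries the oxazole ring, and C7 carries the hydrogen. The reacting ends of the sulfur compound are C8 and O2, and each has to bond to one alkyne carbon. There are exactly two ways to pair them up.

Substituted carbon at oxygen path: `CC/[C:8](C)=[S+:1]/[O-:2].c1coc([C:3]#[CH:7])n1>>CC[C@:8]1(C)[S:1][O:2][C:3](c2ncco2)=[CH:7]1`. The new bonds are C8-C7 and O2-C3. In the product, `CC[C@@:8]1(C)[CH:7]=[C:3](c2ncco2)[O:2][S:1]1`, the carbon bearing the oxazole sits on oxygen, and the carbon bearing the hydrogen sits on C8.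

Substituted carbon at carbon path: `CC/[C:8](C)=[S+:1]/[O-:2].c1coc([C:3]#[CH:7])n1>>CC[C@:8]1(C)[S:1][O:2][CH:7]=[C:3]1c1ncco1`. The new bonds are C8-C3 and O2-C7. In the product, `CC[C@:8]1(C)[S:1][O:2][CH:7]=[C:3]1c1ncco1`, the carbon bearing the oxazole sits on C8, and the carbon bearing the hydrogen sits on oxygen.

Both drawn products are five-membered rings containing sulfur and oxygen as neighbours, and neither carries a formal charge. On each path two bonds form. C8-S1 drops to a single bond, and the triple bond C3-C7 drops to a double bond. So the bond changes have the same shape on both paths, and only the pairing differs.

Open questions. What do the two forming bonds look like at each transition state? How high is each barrier? Which path has the smaller one, and by how much? How evenly do the two new bonds develop on each path?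

A convention to keep in mind for everything on bonds: by bond order is meant the Wiberg bond order in the IAO basis, at B3LYP-D3(BJ)/def2-SVP.

Take the substituted carbon at oxygen path. The reacting atoms form a ring of five atoms at the saddle point, and the optimised structure has 2.03 Å for C8-C7 and 2.55 Å for O2-C3 at the transition state of the substituted carbon at oxygen path. Which of these two bonds has come further? C8-C7 is further along than O2-C3 at the transition state of the substituted carbon at oxygen path.

Now the substituted carbon at carbon path. Its reacting atoms also form a ring of five atoms, and the optimised saddle point has 2.47 Å for C8-C3 and 1.92 Å for O2-C7 at the transition state of the substituted carbon at carbon path.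

Next question, the heights. What follows is electronic energy at ωB97M-V/def2-TZVP on geometries from B3LYP-D3(BJ)/def2-SVP in the gas phase wherever nothing else is named, with each barrier counted from the separated molecules. For the two barriers, the calculation finds that going from the substituted carbon at oxygen path to the substituted carbon at carbon path lowers the barrier in electronic energy above the separated molecules at ωB97M-V/def2-TZVP//B3LYP-D3(BJ)/def2-SVP in the gas phase by 3.3 kcal/mol, from 23.2 kcal/mol to 19.9 kcal/mol. The verdict on these barriers: the substituted carbon at carbon path is favoured over the substituted carbon at oxygen path, of the paths computed.

What sets the two transition states apart? Start with how far the forming bonds have come on each path. In the calculation, the mean share of their change in bond order that the two forming bonds have made at the transition state of the substituted carbon at oxygen path, 30%, and that at the transition state of the substituted carbon at carbon path, 30%, are about the same. Then the evenness of the two forming bonds: computed, the synchronicity at the transition state of the substituted carbon at oxygen path, 0.54, is smaller than that at the transition state of the substituted carbon at carbon path, 0.80. And where do the saddle points sit along the path? Here the transition state is early in both paths.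

Now the two products, which are different rings with the same atoms. The computed comparison is that the reaction energy in electronic energy between the separate, relaxed molecules of the two sides at ωB97M-V/def2-TZVP//B3LYP-D3(BJ)/def2-SVP in the gas phase on the substituted carbon at oxygen path, -51.2 kcal/mol, is higher than that on the substituted carbon at carbon path, -55.6 kcal/mol.

One last check for later: what do the barriers look like at the level used for the geometries? There the calculation has it that the barrier in electronic energy above the separated molecules at B3LYP-D3(BJ)/def2-SVP in the gas phase on the substituted carbon at carbon path, 8.8 kcal/mol, is lower than that on the substituted carbon at oxygen path, 12.2 kcal/mol.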